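Notes on this step, for later. The forecaster saw the structures, the bonds that change, the level and the medium. It saw no number of the calculation.

The step as drawn: `Cl[C:8]([CH:7]=[CH2:9])=[CH2:1].Fc1ccc(C[CH:3]=[O:2])cc1>>Fc1ccc(C[C@@H:3]2[CH2:1][C:8](Cl)=[CH:7][CH2:9][O:2]2)cc1`.

As drawn, from left to right, this step is a hetero-Diels-Alder reaction of a diene with a heterodienophile.

Partner A is `[CH2:9]=[CH:7][C:8](=[CH2:1])Cl`, which bears C1, C7, C8 and C9, and partner B is `[O:2]=[CH:3]Cc1ccc(F)cc1`, which bears O2 and C3.

Reading the drawing: C1 and C9 are the two ends of the diene chain, C8 carries the chlorine, C3 is the aldehyde carbon and O2 is its oxygen. C3 also carries the fluorinated benzyl group. Two bonds form, C1-C3 and C9-O2, so a six-membered ring closes with oxygen in it. C1-C8 and C7-C9 drop to a single bond, C8-C7 rises to a double bond, and C3-O2 drops to a single bond. In the product the chlorine sits on the ring alkene.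

Now the forecast. The forecaster reasoned that C3 would be the electrophilic end of the carbonyl. It reasoned that C1 would be the most nucleophilic diene end since lone-pair donation from the chlorine would reach it. It expected C1-C3 to be substantially advanced at the transition state. The forecaster thought the carbonyl oxygen would be a poor partner until C1-C3 had brought the fragments together. It expected C9-O2 to stay long for that reason. For the barrier, the forecaster reasoned that no Lewis acid would help and that the carbonyl would be only a moderate dienophile. It thought the chlorinated diene would not be strongly electron rich. The forecaster judged that these points would push the barrier up. The forecaster concluded that the transition state would be central overall, with one new bond well formed and the other far from complete.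

Then the calculation, energies to begin with: unless something else is named, barriers are counted from the separated molecules and given in electronic energy with zero-point energy, in the gas phase, at ωB97M-V/def2-TZVP//B3LYP-D3(BJ)/def2-SVP.

The step as a whole comes with a -24.4 kcal/mol reaction energy at ωB97M-V/def2-TZVP//B3LYP-D3(BJ)/def2-SVP in the gas phase, in electronic energy with zero-point energy, between the separate, relaxed molecules of the two sides.

The climb comes out as a barrier of 25.3 kcal/mol at ωB97M-V/def2-TZVP//B3LYP-D3(BJ)/def2-SVP in the gas phase, in electronic energy with zero-point energy, above the separated molecules. The blind forecast of 27.0 kcal/mol for the barrier in electronic energy with zero-point energy above the separated molecules at ωB97M-V/def2-TZVP//B3LYP-D3(BJ)/def2-SVP in the gas phase proved 1.7 kcal/mol too high, which counts as a hit.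

On to the saddle point. The path runs in one stage, and the optimised structure has a single imaginary frequency of 544i cm-1.

Take the carbon-carbon bond: the calculation has C1-C3 at 2.07 Å at the transition state, against C1-C3 at 1.53 Å at the product end of the path. The blind forecast of 2.05 Å for C1-C3 at the transition state proved 0.02 Å too short, which counts as a hit.

Next the carbon-oxygen bond, where the optimised structure shows C9-O2 at 2.01 Å, against C9-O2 at 1.41 Å at the product end of the path. The blind forecast of 2.55 Å for C9-O2 at the transition state proved 0.54 Å too long.

A note for the electronic side: charges are IAO charges and bond orders are Wiberg bond orders in the IAO basis, at B3LYP-D3(BJ)/def2-SVP.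

The new bonds stand at a bond order of 0.45 for C1-C3 at the transition state and a bond order of 0.36 for C9-O2. The carbonyl bond shows a bond order of 1.45 for C3-O2. Along the diene chain the calculation has a bond order of 1.40 for C1-C8, a bond order of 1.48 for C7-C9 and a bond order of 1.38 for C8-C7.

For the charge flow, partner A has given up 0.18 e of charge at the transition state, and partner B has taken up 0.18 e of charge at the transition state. On the orbital side, the gap from the HOMO of partner A to the LUMO of partner B at B3LYP-D3(BJ)/def2-SVP, 5.6 eV, and the gap from the HOMO of partner B to the LUMO of partner A at B3LYP-D3(BJ)/def2-SVP, 5.5 eV, are about the same.

Last, the progress of the two new bonds. C1-C3 has covered 46% of the way to its product bond order at the transition state, and C9-O2 has covered 36% of the way to its product bond order. On average the two forming bonds stand at 41% of their change in bond order, and the calculation puts a synchronicity of 0.88 at the transition state beside that. The blind forecast that the transition state would be central holds: the transition state is central.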